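When the four-membered ring of these compounds comes apart, what else changes from member to member along with the barrier? Take the 3-nitrophenyl member as drawn: `C[C:5]1(C)[CH2:3][N:1](c2cccc([N+](=O)[O-])c2)[C:8]1=O>>C[C:5](C)=[CH2:3].O=[N+]([O-])c1cccc([N:1]=[C:8]=O)c1`. All five members undergo this same cleavage. The ring holds four atoms, N1, C3, C5 and C8, with two methyl groups on C5 and the carbonyl group at C8. Two bonds of that ring break, C5-C8 and C3-N1. Each fragment keeps one of the other two ring bonds: C5-C3 rises to a double bond in the alkene `C=C(C)C`, and N1-C8 rises to a double bond in the isocyanate `O=C=Nc1cccc([N+](=O)[O-])c1`.

The four ring atoms are the same throughout. What varies is the aryl group on N1, and every variation lies outside the reacting ring, on a benzene ring joined to N1 through one carbon. Three members carry a single group para to N1: the 4-methoxyphenyl member `COc1ccc([N:1]2[CH2:3][C:5](C)(C)[C:8]2=O)cc1`, the 4-nitrophenyl member `C[C:5]1(C)[CH2:3][N:1](c2ccc([N+](=O)[O-])cc2)[C:8]1=O` and the 4-(trifluoromethyl)phenyl member `C[C:5]1(C)[CH2:3][N:1](c2ccc(C(F)(F)F)cc2)[C:8]1=O`. The 3-nitrophenyl member has its nitro group meta to N1, and with the 4-nitrophenyl member it forms a pair: one group, two places. The pentafluorophenyl member `C[C:5]1(C)[CH2:3][N:1](c2c(F)c(F)c(F)c(F)c2F)[C:8]1=O` stands apart as drawn, with fluorine on all five remaining carbons of the benzene ring, two of them ortho to N1.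

Two questions follow from these drawings. Does a change on the aryl group register in the barrier for breaking the ring? And do the two nitro compounds part company? Unless something else is named, an energy here is an electronic energy at ωB97M-V/def2-TZVP on geometries from B3LYP-D3(BJ)/def2-SVP in the gas phase and a barrier is counted from the reactant at its lowest located minimum. The calculation places the five members in rising order of the barrier in electronic energy above the reactant at its lowest located minimum at ωB97M-V/def2-TZVP//B3LYP-D3(BJ)/def2-SVP in the gas phase: the pentafluorophenyl member, 54.7 kcal/mol; the 4-methoxyphenyl member, 59.5 kcal/mol, and the 3-nitrophenyl member, 59.7 kcal/mol, and the 4-nitrophenyl member, 59.7 kcal/mol, and the 4-(trifluoromethyl)phenyl member, 60.0 kcal/mol, about the same. Between them the members span a range of 5.3 kcal/mol between the lowest and the highest value of the barrier in electronic energy above the reactant at its lowest located minimum at ωB97M-V/def2-TZVP//B3LYP-D3(BJ)/def2-SVP in the gas phase in the series.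

One quantity to set beside these barriers is the energy of the whole cleavage, from the ring to its two fragments. How does the reaction energy run across the same five members? In rising order of the reaction energy in electronic energy between the separate, relaxed molecules of the two sides at ωB97M-V/def2-TZVP//B3LYP-D3(BJ)/def2-SVP in the gas phase: the pentafluorophenyl member, 16.5 kcal/mol; the 4-methoxyphenyl member, 18.5 kcal/mol; the 4-(trifluoromethyl)phenyl member, 19.9 kcal/mol, and the 3-nitrophenyl member, 20.6 kcal/mol, and the 4-nitrophenyl member, 20.6 kcal/mol, about the same.

A second kind of quantity belongs to the transition state itself, where the ring is coming apart at two sites. Bond orders are Wiberg bond orders in the IAO basis, at B3LYP-D3(BJ)/def2-SVP. How long has C5-C8 become at that point in each member? In rising order of the length of C5-C8 at the transition state: the 4-methoxyphenyl member, 1.72 Å; the pentafluorophenyl member, 1.79 Å; the 3-nitrophenyl member, 1.89 Å, and the 4-nitrophenyl member, 1.89 Å, and the 4-(trifluoromethyl)phenyl member, 1.90 Å, about the same. Length is one measure of that bond, and its share of the change in bond order is another. In rising order of the share of its change in bond order that C5-C8 has made at the transition state: the 4-methoxyphenyl member, 31%; the pentafluorophenyl member, 40%; the 3-nitrophenyl member, 50%, and the 4-nitrophenyl member, 50%, and the 4-(trifluoromethyl)phenyl member, 51%, about the same.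

And the other site of cleavage? There the optimised structures have C3-N1 at 2.35 Å at the transition state of the 4-methoxyphenyl member and C3-N1 at 2.32 Å at the transition state of the pentafluorophenyl member. The three remaining members have C3-N1 at 2.25 Å at the transition state of the 4-(trifluoromethyl)phenyl member, C3-N1 at 2.26 Å at the transition state of the 4-nitrophenyl member and C3-N1 at 2.26 Å at the transition state of the 3-nitrophenyl member. In bond order, C3-N1 has made 77% of its change in bond order at the transition state of the 4-methoxyphenyl member, and C3-N1 has made 79% of its change in bond order at the transition state of the pentafluorophenyl member. For the other three, C3-N1 has made 80% of its change in bond order at the transition state of the 4-(trifluoromethyl)phenyl member, C3-N1 has made 80% of its change in bond order at the transition state of the 4-nitrophenyl member, and C3-N1 has made 80% of its change in bond order at the transition state of the 3-nitrophenyl member.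

How do the two bonds stand relative to each other within one molecule? C3-N1 is further along than C5-C8 at the transition state of the 4-methoxyphenyl member, and at the transition state of the pentafluorophenyl member, C3-N1 is further along than C5-C8. For the members with a nitro or trifluoromethyl group, at the transition state of the 4-(trifluoromethyl)phenyl member, C3-N1 is further along than C5-C8, at the transition state of the 4-nitrophenyl member, C3-N1 is further along than C5-C8, and at the transition state of the 3-nitrophenyl member, C5-C8 is less advanced than C3-N1.

Where on the path between ring and fragments does each saddle point lie? The transition state of the 4-methoxyphenyl member is central, and the transition state of the pentafluorophenyl member is central. For the remaining three, the transition state of the 4-(trifluoromethyl)phenyl member is late, the transition state of the 4-nitrophenyl member is late, and the transition state of the 3-nitrophenyl member is late.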